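`COC(=O)c1ccc(/[N:3]=[C:7](\C)[O:5][C:6](C)=O)cc1`

N3-C6 has to form and O5-C6 has to break in this reaction: `COC(=O)c1ccc(/[N:3]=[C:7](\C)[O:5][C:6](C)=O)cc1>>COC(=O)c1ccc([N:3]([C:7](C)=[O:5])[C:6](C)=O)cc1`. The step drawn here, read from left to right, is a Mumm rearrangement.

The left side is one neutral molecule, built on a benzene ring with two groups opposite each other. One is a methyl ester. The other begins at N3, which is bonded to a ring carbon and joined by a double bond to C7. C7 carries a methyl group and a single bond to O5. O5 has two carbon neighbours, C7 and C6. C6 is a carbonyl carbon with its own methyl group, which makes an acetyl group on O5. Neither N3 nor O5 bears a hydrogen. The three atoms N3, C7 and O5 form a chain with C7 in the middle, and C6 sits at the oxygen end of that chain.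

The right side is again one neutral molecule, an isomer of the left one. N3 now has three neighbours: the ring carbon, C7 and C6. C7 and C6 each carry a methyl group and a doubly bonded oxygen, which gives two acetyl groups on one nitrogen.

N3-C6 is the new bond. O5-C6 is lost, and C6 passes from O5 to N3, across the chain. C7-O5 rises to a double bond. C7-N3 drops to a single bond.

Reaction energies are differences between the reactant and the product, each at its lowest located minimum; the two levels differ in how the energy is computed, not in the structures: the geometries are those of B3LYP-D3(BJ)/def2-SVP; the comparison is of electronic energies in the gas phase. This step's reaction energy reads -10.4 kcal/mol at B3LYP/def2-SVP and -13.2 kcal/mol at B3LYP-D3(BJ)/def2-SVP, a shift of -2.8 kcal/mol. Within the class, over 147 counted steps, the median shift is -2.5 kcal/mol and eight of ten fall between -3.3 kcal/mol and -1.1 kcal/mol; this step is among those counted and lies inside that span. As to a further step of the class, the estimate of the reaction energy at B3LYP-D3(BJ)/def2-SVP is the value at B3LYP/def2-SVP less 2.5 kcal/mol, allowing 1.4 kcal/mol (how far that span reaches from its median); that margin is on the change of level alone. For this step the rule yields -10.4 kcal/mol less 2.5 kcal/mol, that is -12.9 kcal/mol; the value computed at B3LYP-D3(BJ)/def2-SVP is -13.2 kcal/mol, 0.3 kcal/mol away, inside the margin.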